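A: `c12c(o[c:6]([C:1](=[O:4])[N:2]([CH2:3]c3cccs3)[CH2:5]C)c1)ccc(c2)OC`

B: Start at the methoxy group on the benzene half of the benzofuran, cross into the furan ring, and stop at C6, the ring carbon beside the ring oxygen. C6 carries C1, which holds O4 and N2. N2 holds C3, the methylene of the thienylmethyl group, and C5, the methylene of the ethyl group. The moving part is C1-N2. The step is a turn about the carbon-nitrogen bond in a tertiary amide.

A: Where do the numbers come from?

B: Both geometries and energies are those of a neural network potential, OrbMol v2.

A: And what did the forecast say?

B: The forecaster reasoned that C1-N2, an amide link, lost its partial double-bond character at the saddle as the nitrogen lone pair turned out of conjugation and N2 pyramidalised. The electron-rich benzofuran was judged to compete with nitrogen for the carbonyl, and the nitrogen substituents to crowd the planar start against the ring, both lowering the barrier below that of the usual tertiary amide. The ring oxygen was thought to raise it slightly by inductive pull. The planar forms seemed to differ only in which methylene sat beside O4, and a weak contact of the C3 hydrogens with O4 was set against dispersion between thiophene and benzofuran, leaving the end a touch above the start. C1-N2 was pictured stretching as resonance was lost.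

A: How does the motion run?

B: C3 and C5 trade places: C3 is on the side of O4 in the form it leaves, C5 in the form it reaches. The torsion O4-C1-N2-C5 goes from about 155° in the form it leaves to 69° at the transition state and to about 0° in the form it reaches. The torsion angle O4-C1-N2-C3 runs from about 0° in the form it leaves to -61° at the saddle and to about -170° in the form it reaches. At the transition state C3 and C5 straddle the carbonyl plane and lean toward O4.

A: And the bond itself?

B: C1-N2 runs from 1.36 Å in the form it leaves to 1.44 Å at the saddle and to 1.36 Å in the form it reaches. The guess of 1.44 Å for the axis at the transition state met the computed value. In the form it leaves the total of the bond angles around N2 is 356°, at the saddle point about 340°, in the form it reaches 359°. C1-C6 measures 1.47 Å at the saddle point, against 1.49 Å in the form it leaves and 1.50 Å in the form it reaches. In the form it leaves C1-O4 is 1.22 Å, at the saddle point 1.21 Å, in the form it reaches 1.22 Å.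

A: Does anything else turn?

B: C5-N2 turns as well on the way, and the group joined through C1-C6 turns as well.

A: What about the energies?

B: Energies are gas-phase electronic energy, measured from the first minimum, except where stated. The path crosses a saddle point 12.8 kcal/mol above the start in electronic energy. The path started from one starting conformer. The calculation also gives 12.5 kcal/mol as the free energy of activation at 298 K (Grimme's treatment of low modes). The forecast of 15.0 kcal/mol for the barrier in electronic energy proved 2.2 kcal/mol too high.

A: And the end of the step?

B: The step ends 1.3 kcal/mol above its start in electronic energy. The free energy of the step at 298 K comes to 0.2 kcal/mol. The forecast of 0.2 kcal/mol for end minus start in electronic energy ended up 1.1 kcal/mol too low.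

A: What stands behind the source?

B: The potential aims to copy ωB97M-V with def2-TZVPD. The profile also holds a return barrier of 11.5 kcal/mol in electronic energy.

A: What stays open?

B: Just one of the two ways over the top was calculated.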